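Three bonds are at issue in `Fc1ccc(C[C:2]#[CH:3])cc1.C1CO[BH:6]O1>>Fc1ccc(C/[CH:2]=[CH:3]/[B:6]2OCCO2)cc1`: C3-B6 and C2-H6 form, and B6-H6 breaks. As drawn, from left to right, this step is a hydroboration of an alkyne by a free monomeric borane, boron and hydrogen adding to one side over four centres. The alkyne `[CH:3]#[C:2]Cc1ccc(F)cc1` is a terminal one. Its triple bond joins C3, which carries one hydrogen, to C2, which carries a methylene group. That methylene group links C2 to a benzene ring, and a fluorine stands on the ring carbon para to it. The borane `[BH:6]1OCCO1` is a five-membered ring of boron, two oxygens and two methylene carbons. The two oxygens flank B6, and the two methylene carbons are bonded to each other and bridge those oxygens. Beyond the two ring oxygens, B6 bears a single further atom, the hydrogen H6. The four centres of this step are C2, C3, B6 and H6. Boron is paired with C3, the end carbon of the alkyne, and H6 is paired with C2, the carbon that carries the methylene group. In the product `Fc1ccc(C/[CH:2]=[CH:3]/[B:6]2OCCO2)cc1`, C3-B6 and C2-H6 are the new bonds, and C3-C2, triple in the alkyne, is drawn double. C3 now bears the boron ring, C2 now bears the former H6, and the boron ring and the methylene group stand trans across the double bond. Gas phase, electronic energies, barriers from the separated molecules; the geometries come from B3LYP-D3(BJ)/def2-SVP. Between M06-2X/def2-TZVP and ωB97M-V/def2-TZVP this step's barrier moves by -1.0 kcal/mol: from 33.1 kcal/mol to 32.1 kcal/mol. For that change the class's median is -0.7 kcal/mol over 126 steps computed alike; eight of ten lie between -1.6 kcal/mol and -0.2 kcal/mol; this step lies inside that span. A median move of -0.7 kcal/mol is less than the scatter around it: the allowance counts for more than the median; the class's median added to the barrier at M06-2X/def2-TZVP estimates the barrier at ωB97M-V/def2-TZVP for a next step computed alike, 0.9 kcal/mol being the allowance: no fewer than eight of ten counted steps lay within the allowance. Left as it stands, this step's 33.1 kcal/mol at M06-2X/def2-TZVP lies 1.0 kcal/mol from its barrier at ωB97M-V/def2-TZVP; adding the median gives 32.4 kcal/mol and leaves 0.3 kcal/mol: within the allowance. The 126 steps counted include this step.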